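Let me read the reactant first, `[H]/N=C\[N:4]([CH3:3])[CH2:5]O[C:2](=[CH2:7])C`. N4 is the centre of it. N4 carries three groups. One is the methyl carbon C3, and H3 is one of its hydrogens. One is a carbon double-bonded to a second nitrogen, and that second nitrogen bears a hydrogen. The third is the methylene carbon C5. C5 also bears the ether oxygen. That oxygen leads on to C2. C2 carries a methyl group and a double bond to the methylene end C7. So C5 sits between a nitrogen and an oxygen, and C7 sits at the end of a double bond next to that same oxygen.

Now the full change as drawn: `[H]/N=C\[N:4]([CH3:3])[CH2:5]O[C:2](C)=[CH2:7]>>[H]/N=C\[N:4]=[CH2:3].C[C:2]1([CH3:7])O[CH2:5]1`. I take the inventory. Two bonds form: C7-H3 and C2-C5. Two bonds break: H3-C3 and C5-N4. C3-N4 rises to a double bond. C2-C7 drops to a single bond. So H3 travels from C3 to C7, and C5 travels from N4 to C2. C2, the oxygen and C5 end up in a three-membered ring. C7 becomes a second methyl group on C2. At the transition state the reacting atoms form a ring of six atoms: C3, N4, C5, C2, C7 and H3. That is my list, and I stay with it.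

What should happen along the way? The forecaster reasoned that C5-N4 would be the weak link. It expected the oxygen to support C5 as C5 detached. It expected C2 to receive C5 as the double-bond electrons shifted toward C7. The forecaster expected the transfer of H3 to lag because C7 would turn strongly basic only with the new carbon-carbon bond largely formed. C2-C5 should therefore change ahead of H3-C3. The forecaster concluded that the path would run in two stages through a single transition state. The forecaster judged that a three-membered ring and an ordinary imine would leave the product side uphill. It concluded that the transition state would be late. It guessed a barrier by weighing the carbon-nitrogen, carbon-hydrogen and pi bonds to be lost against the ring to be gained.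

Now I walk the path. I fix one convention: barriers are counted from the minimum at the reactant end of the path; unless something else is named they are given in electronic energy, in the gas phase, at B3LYP-D3(BJ)/def2-SVP. The bond orders are of Wiberg's kind, in the IAO basis.

Where does H3 stand between C3 and C7, and where does C5 stand between N4 and C2? 3% into the stretch of the path in which the bonds change, the electronic energy at B3LYP-D3(BJ)/def2-SVP in the gas phase stands at 51.0 kcal/mol above the minimum at the reactant end of the path; C7-H3 is 2.01 Å long (bond order 0.03), C2-C5 is 2.18 Å long (0.04), H3-C3 is 1.09 Å long (0.92), C5-N4 is 1.77 Å long (0.89).

I go to the top next. The transition state comes at 58% of the stretch of the path in which the bonds change. The blind forecast that the transition state would be late does not hold: judged by how far the bond changes have come, the transition state is central.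

How high is that top? The saddle point carries a barrier of 92.0 kcal/mol in electronic energy above the minimum at the reactant end of the path at B3LYP-D3(BJ)/def2-SVP in the gas phase. Beside it stands a barrier of 97.6 kcal/mol in electronic energy above the minimum at the reactant end of the path at ωB97M-V/def2-TZVP//B3LYP-D3(BJ)/def2-SVP in the gas phase. For the height of the climb, the blind forecast of 52.0 kcal/mol for the barrier in electronic energy above the minimum at the reactant end of the path at B3LYP-D3(BJ)/def2-SVP in the gas phase came out 40.0 kcal/mol too low.

Do the bonds change together or one after the other? I ask where each of the four reaches its midpoint along the stretch. C5-N4 is half changed at 50% of the stretch of the path in which the bonds change. C2-C5 is half changed at 56% of that stretch. C7-H3 is half changed at 65% of that stretch. H3-C3 is half changed at 65% of that stretch. The blind forecast that the path would run in two stages does not hold: along the path the bonds change in one stage. Concerning the sequence, the forecast that C2-C5 would change before H3-C3 along the path has the numbers leaning its way: they put C2-C5 ahead, though not by enough on every measure for a firm call.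

I still want the snapshot at the saddle point itself. I compare the two moving atoms there. At the transition state, H3-C3 is less advanced than C2-C5. C5-N4 is further along than H3-C3 at the transition state. Then the two bonds of H3. H3-C3 and C7-H3 are about equally far along at the transition state.

Past the top I put my opening question again: where do H3 and C5 stand now? 74% into the stretch of the path in which the bonds change, the electronic energy at B3LYP-D3(BJ)/def2-SVP in the gas phase stands at 77.6 kcal/mol above the minimum at the reactant end of the path; C7-H3 is 1.17 Å long (bond order 0.75), C2-C5 is 1.69 Å long (0.79), H3-C3 is 1.58 Å long (0.19), C5-N4 is 2.17 Å long (0.16). At 74% of that stretch the path is not yet at its end: the energy there lies 46.6 kcal/mol above the minimum at the product end of the path. The calculation gives a reaction energy of 31.0 kcal/mol in electronic energy between the minima at the two ends of the path at B3LYP-D3(BJ)/def2-SVP in the gas phase.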